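`C[N-:3][N+:1]#[C:7]c1ccc(F)cc1.C[C:6]#[C:2]Br`

Bonds to make: C7-C6 and N3-C2, both new, both joining the two partners. Nothing is drawn as cut: every atom of both partners stays attached to its old neighbours. The reaction as drawn: `C[N-:3][N+:1]#[C:7]c1ccc(F)cc1.C[C:6]#[C:2]Br>>C[n:3]1[n:1][c:7](-c2ccc(F)cc2)[c:6](C)[c:2]1Br`.

The step drawn here, read from left to right, is a 1,3-dipolar cycloaddition of a nitrile imine to an alkyne.

Reading the left side. In `C[N-:3][N+:1]#[C:7]c1ccc(F)cc1` the chain runs from the methyl group through N3, which carries the negative charge, to N1, which carries the positive charge, and on to C7, which holds the fluorophenyl ring. C7-N1 is drawn as a triple bond there, N1-N3 as a single bond. In `C[C:6]#[C:2]Br` a methyl group stands on C6 and the bromine on C2, with the triple bond C6-C2 between them.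

Reading the right side. `C[n:3]1[n:1][c:7](-c2ccc(F)cc2)[c:6](C)[c:2]1Br` is a ring of five atoms: N3, N1, C7, C6 and C2, in that sequence. N3 keeps its methyl group, C7 its fluorophenyl ring, C6 its methyl group and C2 its bromine. So the two ends of the chain meet the two alkyne carbons: N3 goes to the bromine-bearing carbon, C7 to the methyl-bearing carbon. C7-N1, C6-C2 and N1-N3 all stand inside that ring, and the drawing shows no formal charge there any more.

Ground rules for the numbers: the level is B3LYP-D3(BJ)/def2-SVP in the gas phase, the energies are given in electronic energy and a barrier is counted from the complex of the two partners, unless something else is named. By bond order is meant the Wiberg bond order in the IAO basis, by charge the IAO charge.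

The drawing tells nothing on the height of the step or on where the top stands, so those go on the list. Where does the transition state lie? The transition state lies at 21% of the stretch of the path in which the bonds change. How far have the two forming bonds come there? Early or late is judged here by the bond orders: on average the two forming bonds have come 14% of their way at the transition state (early under 40%, late over 60%), which makes it early; the place on the way, in per cent of the stretch, is a second measure.

Now the distances C7-C6 and N3-C2. Once 21% of the stretch of the path in which the bonds change lies behind, the electronic energy at B3LYP-D3(BJ)/def2-SVP in the gas phase has come to 9.7 kcal/mol above the complex of the two partners; C7-C6 measures 2.45 Å (bond order 0.18), N3-C2 measures 2.38 Å (0.18).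

How high is that climb? The calculation gives a 9.7 kcal/mol barrier at B3LYP-D3(BJ)/def2-SVP in the gas phase, in electronic energy, above the complex of the two partners. Beside it stands an 11.9 kcal/mol barrier at ωB97M-V/def2-TZVP//B3LYP-D3(BJ)/def2-SVP in the gas phase, in electronic energy, above the complex of the two partners.

Do N3-C2 and C7-C6 change together or one after the other? Along the path N3-C2 and C7-C6 change together. The path runs in one stage. Which of the two stands further on at the transition state? N3-C2 and C7-C6 are about equally far along at the transition state. Where does each pass the midpoint of its change? C7-C6 has made half of its change by 54% of the stretch of the path in which the bonds change, and N3-C2 has made half of its change by 54% of that stretch.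

Back to C7-C6 and N3-C2 once more. Once 97% of the stretch of the path in which the bonds change lies behind, the electronic energy at B3LYP-D3(BJ)/def2-SVP in the gas phase has come to 81.0 kcal/mol below the complex of the two partners; C7-C6 measures 1.53 Å (bond order 1.18), N3-C2 measures 1.44 Å (1.16).

Note: the point at 97% of that stretch is not the path's end: its energy stands 27.8 kcal/mol above the minimum at the product end of the path. The step as a whole comes to a -108.8 kcal/mol reaction energy at B3LYP-D3(BJ)/def2-SVP in the gas phase, in electronic energy, between the minima at the two ends of the path.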